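We begin with the frontier orbital energies of the two molecules on the board, and for that we name them: partner A is `N#CC[C:1]#[N+:6][S-:4]`, which bears C1, S4 and N6, and partner B is `C/[N:3]=[CH:8]/CC(F)F`, which bears N3 and C8. Partner A brings the HOMO of partner A at -6.3 eV at B3LYP-D3(BJ)/def2-SVP and the LUMO of partner A at -1.1 eV at B3LYP-D3(BJ)/def2-SVP. Partner B brings the HOMO of partner B at -7.1 eV at B3LYP-D3(BJ)/def2-SVP and the LUMO of partner B at -0.4 eV at B3LYP-D3(BJ)/def2-SVP. We pair each filled orbital with the empty one across the way, and the gap from the HOMO of partner A to the LUMO of partner B at B3LYP-D3(BJ)/def2-SVP, 6.0 eV, and the gap from the HOMO of partner B to the LUMO of partner A at B3LYP-D3(BJ)/def2-SVP, 6.0 eV, are about the same. Which partner, then, hands electrons to which? We keep that question on the board and draw the step.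

Written out, the step is `N#CC[C:1]#[N+:6][S-:4].C/[N:3]=[CH:8]/CC(F)F>>C[N:3]1[C:1](CC#N)=[N:6][S:4][C@H:8]1CC(F)F`. As drawn, from left to right, this step is a 1,3-dipolar cycloaddition of a nitrile sulfide to an imine.

Let us read the drawing slowly. Two bonds form, C1-N3 and S4-C8. The product carries a five-membered ring. N3-C8 drops to a single bond. C1-N6 is drawn triple in partner A and double in the product. C1 carries a methylene group that ends in the cyano group, N3 carries a methyl group, and C8 carries a methylene group with a difluoromethyl end. How long are the two new bonds at the saddle point? How far has each come? Do electrons move between the partners on the way there?

The optimised saddle point has 2.04 Å for C1-N3 and 2.90 Å for S4-C8 at the transition state. Against these we set a C1-N3 distance of 1.39 Å at the product end of the path and an S4-C8 distance of 1.87 Å. To follow the distance covered we need a convention: the charges are IAO charges and the bond orders are of Wiberg's kind, in the IAO basis, at B3LYP-D3(BJ)/def2-SVP. C1-N3 has covered 28% of the way to its product bond order at the transition state. S4-C8 has covered 19% of the way to its product bond order. On average the two forming bonds stand at 24% of their change in bond order, and the pair has a synchronicity of 0.81 at the transition state. This is an early transition state. Among the drawn multiple bonds we find C1-N6 with a bond order of 2.20 at the transition state and N3-C8 with a bond order of 1.72.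

What moves along the reaction coordinate? The saddle point has a single imaginary frequency of 302i cm-1. In that motion, C1-N3 makes up 88% of the stretching of the two forming bonds in the imaginary mode, and S4-C8 makes up 12% of the stretching of the two forming bonds in the imaginary mode. Back to the electrons we left on the board: partner B has given up 0.08 e of charge at the transition state, and partner A has taken up 0.08 e of charge at the transition state.

How high is this saddle point, and where does the step end? What follows is electronic energy at ωB97M-V/def2-TZVP on geometries from B3LYP-D3(BJ)/def2-SVP in the gas phase wherever nothing else is named, with each barrier counted from the separated molecules. The calculation gives a -1.3 kcal/mol barrier in electronic energy above the separated molecules at ωB97M-V/def2-TZVP//B3LYP-D3(BJ)/def2-SVP in the gas phase. The second count comes out as a 10.7 kcal/mol barrier in electronic energy above the complex of the two partners at ωB97M-V/def2-TZVP//B3LYP-D3(BJ)/def2-SVP in the gas phase. Counted from the separated molecules this barrier is negative: the two first bind to a complex 12.0 kcal/mol below them, and the saddle point still lies below where they started. The step ends with a -55.9 kcal/mol reaction energy in electronic energy between the separate, relaxed molecules of the two sides at ωB97M-V/def2-TZVP//B3LYP-D3(BJ)/def2-SVP in the gas phase.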